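`O=[C:1]1[CH:3]=[CH:6][C@@:8]1(F)c1ccoc1`

The bonds in question are C1-C8, C1-C3, C3-C6 and C6-C8, in the reaction `O=[C:1]1[CH:3]=[CH:6][C@@:8]1(F)c1ccoc1>>O=[C:1]=[CH:3]/[CH:6]=[C:8](/F)c1ccoc1`. The step drawn here, read from left to right, is an electrocyclic ring opening of a cyclobutenone to a vinylketene. The reactant holds a four-membered carbocycle made up of C1, C3, C6 and C8. C1 is the carbonyl carbon: it has a double bond to oxygen outside the ring and is bonded to C3 and C8 within it. C3 and C6 each carry one hydrogen and are joined by the ring's double bond. C8 is the saturated ring carbon, bonded to C1 and C6, and it bears a fluorine atom and a furan ring, attached through the furan carbon one atom removed from the furan oxygen. C8 is a stereocentre, and the reactant is drawn as one enantiomer. The furan ring stands outside the set of reacting atoms, and its bonds are unchanged in the drawing. The step forms no new connection between atoms. C1-C8 breaks, and the four-membered ring opens. C1-C3 rises to a double bond, C6-C8 rises to a double bond, and C3-C6 drops to a single bond. The product is an open chain of the four carbons: C1 now bears the oxygen and C3 through two double bonds, the ketene unit, while C8 now bears the fluorine and the furan ring at the end of a double bond to C6, with the fluorine drawn trans to C3 across that bond. Barriers from the minimum at the reactant end of the path, in electronic energy, in the gas phase, on geometries optimised at B3LYP-D3(BJ)/def2-SVP. +4.7 kcal/mol: by so much this step's barrier moves from B3LYP-D3(BJ)/def2-SVP, 22.0 kcal/mol, to ωB97M-V/def2-TZVP, 26.7 kcal/mol. For that change the class's median is +4.1 kcal/mol over 91 steps computed alike; eight of ten lie between +2.9 kcal/mol and +5.2 kcal/mol; this step lies inside that span. Add the class's median to a barrier at B3LYP-D3(BJ)/def2-SVP: in eight of ten or more of these steps the sum lay within 1.2 kcal/mol of the barrier at ωB97M-V/def2-TZVP; on a next step of the class allow for as much. For this step the sum is 26.1 kcal/mol and the barrier at ωB97M-V/def2-TZVP 26.7 kcal/mol: 0.6 kcal/mol apart, within the allowance.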